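`C/[N:6]=[CH:8]/[O:7][C:4](=O)c1ccccc1>>C[N:6]([CH:8]=[O:7])[C:4](=O)c1ccccc1`

`C/[N:6]=[CH:8]/[O:7][CH:4]=O>>C[N:6]([CH:8]=[O:7])[CH:4]=O`

Taken from left to right as drawn, the one reaction is a Mumm rearrangement and so is the other.

The single change between the two reactions is the group on C4: a phenyl ring in the phenyl member, a hydrogen atom in the hydrogen member. On the left-hand side of each member stands one molecule. In it, N6 carries a methyl group and a double bond to C8, C8 carries a hydrogen atom and O7, and O7 links C8 to the carbonyl carbon C4. On the right-hand side stands one molecule again, an imide: N6 carries the methyl group, C8 and C4, while O7 is now the carbonyl oxygen of C8. For both members, the right-hand side has the new bond N6-C4, and the bond O7-C4 is gone. Between the atoms of the former double bond and the former link, C8-O7 rises to a double bond and C8-N6 drops to a single bond. The changed group stands directly on C4, an atom whose bonds change, on both sides of each reaction. On the left-hand side its neighbour's neighbour is O7, with C8 and N6 further off; on the right-hand side it is N6, with C8 and O7 further off.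

Reaction energies are ranked with their signs, the more negative being the lower, and not ranked at 1.0 kcal/mol or less apart; a reaction energy is, for both members, the difference between the reactant and the product, each at its lowest located minimum, left-hand side subtracted from right-hand side; the structures of reactants and products were optimised once, at B3LYP-D3(BJ)/def2-SVP, and both levels use them; gas phase and electronic energy are common to the four reaction energies.

At M06-2X/def2-TZVP the reaction energy of the phenyl member is -17.5 kcal/mol and that of the hydrogen member -20.4 kcal/mol; the difference comes to 2.9 kcal/mol, and the lower value belongs to the hydrogen member.

The phenyl member's reaction energy at ωB97M-V/def2-TZVP amounts to -18.0 kcal/mol, the hydrogen member's to -20.7 kcal/mol; the two differ by 2.7 kcal/mol, with the hydrogen member the lower.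

On paper, the hydrogen member's reaction forwards and the phenyl member's backwards add up to an exchange, whose energy is the hydrogen member's reaction energy less the phenyl member's.

As the level changes, the phenyl member's reaction energy shifts by -0.5 kcal/mol, the hydrogen member's by -0.3 kcal/mol; the difference reads -2.9 kcal/mol at M06-2X/def2-TZVP and -2.7 kcal/mol at ωB97M-V/def2-TZVP and so changes by 0.2 kcal/mol.

For 136 pairs from 109 reactions of the class, by size, reaction energies shift by 0.3 kcal/mol in the median and differences change by 0.2 kcal/mol; eight in ten differences change by no more than 1.0 kcal/mol; 103 pairs can be ranked at M06-2X/def2-TZVP, and at ωB97M-V/def2-TZVP the ranking is unchanged in 102, reversed in none and lost, as too close, in 1; this pair is part of that count.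

For a pair of the class that was not counted, no correction is applied: the difference at M06-2X/def2-TZVP is taken over at ωB97M-V/def2-TZVP, and eight times out of ten that misses by 1.0 kcal/mol or less; the ranking is kept in 102 of 103 ranked pairs; the 0.2 kcal/mol of a difference compares with 0.3 kcal/mol for a reaction energy on its own: larger, though not double; the accuracy of either level is not what these counts test.

In this pair the difference changes by 0.2 kcal/mol, within the rule's 1.0 kcal/mol; at M06-2X/def2-TZVP as at ωB97M-V/def2-TZVP, the lower reaction energy belongs to the hydrogen member.

How often such an estimate holds was counted on some computed cases of the class; for further cases it may hold less often.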